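How high is the barrier for `O=[CH:5][CH:1]1C[CH2:6][CH2:8]1>>O=[CH:5][CH2:8][CH:1]1C[CH2:6]1`, and what does the top of that climb look like?

The forecaster thought of this step as a concerted rearrangement of a saturated carbon skeleton, and it reasoned that C5 would leave C1 for C8 while the four-membered ring would close down to a three-membered one.

Let us check what that thought rests on by reading the drawing slowly. C5 is the formyl carbon, and in the reactant it hangs on C1 of a four-membered ring. That ring runs from C1 through an unlabelled carbon to C6, on to C8 and back to C1. In the product C5 stands on C8, and C8 stands on C1, outside a three-membered ring made of C1, C6 and the unlabelled carbon. So C5-C8 and C1-C6 form. The bonds C5-C1 and C6-C8 break. The carbonyl oxygen appears in none of these four changes.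

Now follow the forecaster toward a cost. The forecaster argued that four single bonds would change at once around a small cyclic array of atoms, with no pi system beyond the carbonyl to stabilize a delocalized transition state. It judged such alkyl migrations to be among the most costly thermal steps a closed-shell molecule can undergo. It thought the aldehyde group would do little to help. The forecaster concluded that the barrier should belong with those of concerted skeletal shifts in saturated hydrocarbons.

Next it turned to the position of the transition state. The forecaster reasoned that losing the four-membered ring and gaining the three-membered one should roughly cancel, so the step should be close to thermoneutral. It inferred that a thermoneutral step with this much reorganization should have a central transition state.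

Last came the shape of that transition state. The forecaster pictured C5 bridging C1 and C8, with both partial bonds badly stretched. The forecaster pictured the breaking bond C5-C1 as slightly shorter than the forming bond C5-C8 since the formyl carbon started out on C1.

With those thoughts in hand, we can open the calculation. One convention comes along with it: energies are given in electronic energy at ωB97M-V/def2-TZVP//B3LYP-D3(BJ)/def2-SVP in the gas phase, unless something else is named, and a barrier is counted from the minimum at the reactant end of the path. For this step the calculation gives a barrier in electronic energy above the minimum at the reactant end of the path at ωB97M-V/def2-TZVP//B3LYP-D3(BJ)/def2-SVP in the gas phase that comes to 90.8 kcal/mol. The blind forecast of 78.0 kcal/mol for the barrier in electronic energy above the minimum at the reactant end of the path at ωB97M-V/def2-TZVP//B3LYP-D3(BJ)/def2-SVP in the gas phase came out 12.8 kcal/mol too low.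

So much for the height; now for the shape at the top. The optimised saddle point has a single imaginary frequency of 664i cm-1. There the reacting atoms form a ring of four atoms, and we can walk around it bond by bond.

Take the new bond on C5. The path has C5-C8 measuring 1.51 Å at the product end of the path, and the saddle point has C5-C8 measuring 1.57 Å at the transition state. The forecast of 2.12 Å for C5-C8 came out 0.55 Å too long.

Now take the old bond on C5. The path has C5-C1 measuring 1.50 Å at the reactant end of the path, and the saddle point has C5-C1 measuring 1.54 Å at the transition state. The forecast of 2.05 Å for C5-C1 came out 0.51 Å too long.

The two remaining bonds lie across the ring. The optimised structure has C1-C6 measuring 1.85 Å and C6-C8 measuring 2.10 Å. In the motion over the top, C6-C8 makes up 44% of the stretching of the four forming and breaking bonds in the imaginary mode.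

Lengths alone leave one question open: how far has each bond come? For that question, by bond order is meant the Wiberg bond order in the IAO basis, by charge the IAO charge, at B3LYP-D3(BJ)/def2-SVP. The bond order of C5-C8 at the transition state, 0.81, is larger than that of C1-C6, 0.42, and the bond order of C5-C1 at the transition state, 0.82, is larger than that of C6-C8, 0.42. Among the bonds that form, C5-C8 stands at 82% of its change in bond order at the transition state, and C1-C6 stands at 42% of its change in bond order. Among the bonds that break, C5-C1 stands at 17% of its change in bond order, and C6-C8 stands at 59% of its change in bond order. On average the four forming and breaking bonds stand at 50% of their change in bond order. As to where the top stands on the path, the blind forecast that the transition state would be central holds: the transition state is central.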